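Question: in `O=C[NH:4][C:3](=O)[CH3:2]>>[CH4:2].O=C[N:4]=[C:3]=O`, which bonds have to be made and broken, and how far is the barrier of the step corrected?

C2-H4 has to be made, N4-H4 and C2-C3 have to be broken, and C3-N4 rises to a double bond. The class of this step gathers steps that start from one molecule, drawn from two public data sets and recomputed at one level, in each of which, as here, a carbon-hydrogen bond forms, a carbon-carbon bond breaks, a hydrogen-nitrogen bond breaks and a carbon-nitrogen single bond becomes a double bond. The sorting looks at the changing bonds and at which of them share an atom, at nothing beyond in the molecule; the members hold up to 9 non-hydrogen atoms.

The reactant `[CH3:2][C:3](=O)[NH:4]C=O` is one open-chain, uncharged molecule with two carbonyl groups on the same nitrogen. N4 bears H4, a formyl group and an acetyl group. C3 is the carbonyl carbon of the acetyl group: it bears one oxygen by a double bond, N4 by a single bond, and the methyl carbon C2. C2 bears three hydrogens, and H4 is the one hydrogen on N4. At the saddle point the reacting atoms C2, C3, N4 and H4 form a ring of four atoms. Two molecules come out of the one. One is methane `[CH4:2]`, with C2 now bearing four hydrogens. The other, `O=[C:3]=[N:4]C=O`, is an isocyanate in which N4 bears no hydrogen and C3 bears two double bonds, one to N4 and one to its oxygen.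

The two barriers are taken from the minimum at the reactant end of the path; one level serves throughout, B3LYP-D3(BJ)/def2-SVP, for geometries and harmonic frequencies too; free energies are for an ideal gas at 1 atm, 298.15 K; in this class one molecule passes through the saddle point. Zero-point energy, thermal enthalpy and entropy all change on the way up; the first two changes, and minus the temperature times the third, make the electronic barrier a free energy of activation. A correction of -5.8 kcal/mol leads from this step's barrier of 87.2 kcal/mol in electronic energy to 81.4 kcal/mol in free energy. Taken alone the entropy term amounts to -0.1 kcal/mol; with one molecule, translation is kept and rotation nearly so, and what changes is vibration. In the 163 steps counted for this class the median correction is -5.2 kcal/mol, four in five from -7.4 kcal/mol to -3.5 kcal/mol; this step's correction lies inside that range. A margin of 2.2 kcal/mol around the electronic barrier less 5.2 kcal/mol took in at least four in five of these steps: keep it for a further step. Applied here the rule yields 82.0 kcal/mol, the calculation 81.4 kcal/mol; that leaves 0.6 kcal/mol, which is inside the margin.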